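`FC(F)[C:9]#[N+:6][S-:3].CC[C:1]#[C:7]C(=O)OC`

The nitrile sulfide carries a difluoromethyl group on C9, and from C9 the chain runs through N6 to S3, the terminal atom. The alkyne carries an ethyl group on C1 and a methyl ester group on C7. The whole step as drawn: `FC(F)[C:9]#[N+:6][S-:3].CC[C:1]#[C:7]C(=O)OC>>CC[c:1]1[s:3][n:6][c:9](C(F)F)[c:7]1C(=O)OC`.

Formal charges come next. In the nitrile sulfide N6 has a plus and S3 a minus, and the alkyne has none. The product has none either, so the charges drawn on N6 and S3 are gone by the end of the step.

Now count the atoms that end up in the ring: C9, N6 and S3 from one reactant, C1 and C7 from the other, five in all. The product is an isothiazole. Every atom of both reactants stays in it, and N6 and S3 are bonded to each other on both sides of the arrow.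

Each end of the three-atom chain needs a new bond to an alkyne carbon, and two pairings exist for that. The one drawn joins C9 to C7 and S3 to C1. So C9-C7 forms and S3-C1 forms, two new bonds. Walking around the product ring from S3: N6, then C9 with the difluoromethyl group, then C7 with the ester group, then C1 with the ethyl group, and back to S3. The ester group therefore stands next to the difluoromethyl group, and the ethyl group stands on the carbon bonded to sulfur. C9-N6 and C7-C1 are both triple as drawn in the reactants and both are ring bonds in the product. The ethyl, ester and difluoromethyl groups come through unchanged.

What I want from this step is the height of its barrier.

No structure was relaxed in a solvent: each number there rests on single points at the gas-phase geometries and is set against the gas phase; energies are electronic, at B3LYP-D3(BJ)/def2-SVP, the barrier counted from the complex of the two partners; 0.5 kcal/mol or less counts as about the same. For this saddle point the calculation finds a barrier of 12.2 kcal/mol in the gas phase. For acetonitrile, the conductor-like model raises the barrier by 0.3 kcal/mol; SMD raises it by 0.8 kcal/mol: the first counts as about the same as in the gas phase. For toluene, the conductor-like model raises the barrier by 0.1 kcal/mol; SMD raises it by 0.7 kcal/mol: the first counts as about the same as in the gas phase. Acetonitrile and toluene leave the barrier about where the other does, 0.2 kcal/mol apart, both in the conductor-like model. By charge is meant the IAO charge. As drawn, the labelled atoms are C9, N6 and S3 of the nitrile sulfide and C1 and C7 of the alkyne; at them C9-C7 and S3-C1 form, and C9-N6 and C7-C1 go from drawn triple bonds to ring bonds. Signs aside, the labelled atoms bear about as much charge at the transition state as at the reactant end of the path. In every 100 steps computed alike whose labelled atoms bear about as much charge, signs aside, at the transition state, acetonitrile in the conductor-like model lowers the barrier in 48, raises it in 17 and leaves it about the same in 35: this step belongs to the 35 with about the same barrier; in SMD acetonitrile raises this step's barrier.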